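`C[C:8](=[O:7])[C-:5](C)[N+:9]#[C:3]c1ccoc1`

Start with the groups around the atoms that react. C3 carries a furan ring and is drawn with a triple bond to N9, which bears a formal positive charge. N9 is bonded to C5, which bears a formal negative charge. C5 carries a methyl group and is also bonded to the carbonyl carbon C8. C8 holds a second methyl group and the oxygen O7. The reaction as drawn is `C[C:8](=[O:7])[C-:5](C)[N+:9]#[C:3]c1ccoc1>>C[c:8]1[o:7][c:3](-c2ccoc2)[n:9][c:5]1C`.

As drawn, from left to right, this step is a ring closure of a C-acyl nitrile ylide to an oxazole.

Which bonds does the drawing change? The furan ring stands on C3, and O7 is the atom that reaches it: C3-O7 forms. The product holds a five-membered ring of O7, C3, N9, C5 and C8. In that ring, C5-C8 gains double-bond character, C3-N9 drops from a triple to a double bond and C8-O7 drops to a single bond.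

How high is the barrier to this closure, and how far does the number differ from level to level? The saddle point and the minima on both sides were optimised at B3LYP-D3(BJ)/def2-SVP. The setting, unless another is named: electronic energy, B3LYP-D3(BJ)/def2-SVP, the gas phase, with a barrier measured from the reactant at its lowest located minimum. On these geometries, the step has a 5.7 kcal/mol barrier above the reactant at its lowest located minimum, in electronic energy at B3LYP-D3(BJ)/def2-SVP in the gas phase.

What do other basis sets give with the same functional? Each further level is a single point on the same structures. One such single point yields a 5.6 kcal/mol barrier above the reactant at its lowest located minimum, in electronic energy at B3LYP-D3(BJ)/6-31G(d)//B3LYP-D3(BJ)/def2-SVP in the gas phase. Another yields a 6.4 kcal/mol barrier above the reactant at its lowest located minimum, in electronic energy at B3LYP-D3(BJ)/def2-TZVP//B3LYP-D3(BJ)/def2-SVP in the gas phase.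

What comes from a different functional? Its first single point gives a 6.4 kcal/mol barrier above the reactant at its lowest located minimum, in electronic energy at M06-2X/6-31G(d)//B3LYP-D3(BJ)/def2-SVP in the gas phase. Its second gives a 7.1 kcal/mol barrier above the reactant at its lowest located minimum, in electronic energy at M06-2X/6-311+G(d,p)//B3LYP-D3(BJ)/def2-SVP in the gas phase.

Now the energy of the product against the reactant. On the optimised structures, the calculation arrives at a -41.1 kcal/mol reaction energy between the reactant and the product, each at its lowest located minimum, in electronic energy at B3LYP-D3(BJ)/def2-SVP in the gas phase. The single points with the first functional bring a -42.0 kcal/mol reaction energy between the reactant and the product, each at its lowest located minimum, in electronic energy at B3LYP-D3(BJ)/6-31G(d)//B3LYP-D3(BJ)/def2-SVP in the gas phase, and then a -38.7 kcal/mol reaction energy between the reactant and the product, each at its lowest located minimum, in electronic energy at B3LYP-D3(BJ)/def2-TZVP//B3LYP-D3(BJ)/def2-SVP in the gas phase. Those with the second bring a -50.2 kcal/mol reaction energy between the reactant and the product, each at its lowest located minimum, in electronic energy at M06-2X/6-31G(d)//B3LYP-D3(BJ)/def2-SVP in the gas phase, and then a -46.6 kcal/mol reaction energy between the reactant and the product, each at its lowest located minimum, in electronic energy at M06-2X/6-311+G(d,p)//B3LYP-D3(BJ)/def2-SVP in the gas phase.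

Back to the barrier: how large is each shift? Taking the single points in the same order, with B3LYP-D3(BJ)/def2-SVP as the reference, B3LYP-D3(BJ)/6-31G(d)//B3LYP-D3(BJ)/def2-SVP moves the barrier, counted from the reactant at its lowest located minimum, by no more than 0.1 kcal/mol, in electronic energy in the gas phase: the two values count as about the same. Next, with B3LYP-D3(BJ)/def2-SVP as the reference, B3LYP-D3(BJ)/def2-TZVP//B3LYP-D3(BJ)/def2-SVP moves the barrier, counted from the reactant at its lowest located minimum, by no more than 0.7 kcal/mol, in electronic energy in the gas phase: the two values count as about the same. Turning to the other functional, with B3LYP-D3(BJ)/def2-SVP as the reference, M06-2X/6-31G(d)//B3LYP-D3(BJ)/def2-SVP moves the barrier, counted from the reactant at its lowest located minimum, by no more than 0.7 kcal/mol, in electronic energy in the gas phase: the two values count as about the same. Finally, with B3LYP-D3(BJ)/def2-SVP as the reference, M06-2X/6-311+G(d,p)//B3LYP-D3(BJ)/def2-SVP gives a barrier, counted from the reactant at its lowest located minimum, that is 1.4 kcal/mol higher, in electronic energy in the gas phase.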